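Let us put the step on the board: `C[C:6]#[N+:8][S-:9].CC[C:1]#[C:2]C(=O)OC>>CC[c:1]1[c:6](C)[n:8][s:9][c:2]1C(=O)OC`.

The forecaster reasoned that this should be one concerted event, with a three-atom unit running from C6 through N8 to S9 adding across the triple bond between C1 and C2. As drawn, from left to right, this step is a 1,3-dipolar cycloaddition of a nitrile sulfide to an alkyne. Partner A is `C[C:6]#[N+:8][S-:9]`, which bears C6, N8 and S9, and partner B is `CC[C:1]#[C:2]C(=O)OC`, which bears C1 and C2.

Let us read the drawing with care. C6 carries a methyl group, C1 an ethyl group and C2 the ester group. The new bonds are C6-C1 and S9-C2. The product holds a five-membered ring.

The forecaster reasoned that the ester group should draw electron density out of the triple bond. It reasoned that the filled orbital of partner A would then feed the empty orbital of partner B. It argued that the large coefficients would sit on S9 and on C1, and that the drawn pairing of S9 with C2 would be the less favoured one. From there the forecaster expected C6-C1 to be clearly the shorter contact at the transition state. It thought that the large size of sulfur should stretch S9-C2 further.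

Then comes the height of the climb. The forecaster judged that a short-lived, high-energy partner A and an activated triple bond should ease the climb, even on this less favoured path. The forecaster reasoned that closing the ring should release a great deal of energy. It concluded that the transition state should be early, with both forming bonds still long and both molecules only slightly distorted.

Now we turn to the calculation. What follows is electronic energy at ωB97M-V/def2-TZVP on geometries from B3LYP-D3(BJ)/def2-SVP in the gas phase wherever nothing else is named, with each barrier counted from the separated molecules. As an opening number the calculation gives a barrier of 7.2 kcal/mol in electronic energy above the separated molecules at B3LYP-D3(BJ)/def2-SVP in the gas phase. Our reference number is a barrier of 12.0 kcal/mol in electronic energy above the separated molecules at ωB97M-V/def2-TZVP//B3LYP-D3(BJ)/def2-SVP in the gas phase. The blind forecast of 12.0 kcal/mol for the barrier in electronic energy above the separated molecules at ωB97M-V/def2-TZVP//B3LYP-D3(BJ)/def2-SVP in the gas phase was exactly right, which counts as a hit.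

Over the whole step we have a reaction energy in electronic energy between the separate, relaxed molecules of the two sides at ωB97M-V/def2-TZVP//B3LYP-D3(BJ)/def2-SVP in the gas phase that comes to -87.8 kcal/mol.

Next we ask what it costs to bend the two molecules. The electronic distortion energy of partner A at B3LYP-D3(BJ)/def2-SVP in the gas phase, 11.7 kcal/mol, is larger than that of partner B, 9.2 kcal/mol. Set against that we have an electronic interaction energy of -13.8 kcal/mol between the two distorted partners at the transition state at B3LYP-D3(BJ)/def2-SVP in the gas phase.

Now we sketch the saddle point itself, beginning with the carbon-carbon contact. The optimised structure has C6-C1 measuring 2.31 Å at the transition state. The forecast of 2.20 Å for C6-C1 was 0.11 Å too short, which counts as a hit. Turning to the sulfur contact, we find S9-C2 measuring 2.77 Å. The forecast of 2.55 Å for S9-C2 was 0.22 Å too short. For scale we draw the product beside it, with C6-C1 measuring 1.44 Å at the product end of the path and S9-C2 measuring 1.74 Å.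

We fix one definition before going on: by bond order is meant the Wiberg bond order in the IAO basis, by charge the IAO charge, at B3LYP-D3(BJ)/def2-SVP. On the board we note S9 with a charge of -0.14 e at the reactant end of the path, next to S9 with a charge of 0.05 e at the transition state. Across the triple bond we write C1 with a charge of 0.01 e at the reactant end of the path, next to C1 with a charge of -0.05 e at the transition state.

What of the bonds themselves? The new contacts carry a bond order of 0.23 for C6-C1 and a bond order of 0.19 for S9-C2. The old multiple bonds stand at a bond order of 2.21 for C6-N8 and a bond order of 2.51 for C1-C2. C6-C1 has made 19% of its change in bond order, and S9-C2 has made 16% of its change in bond order. On average the two forming bonds stand at 18% of their change in bond order. The blind forecast that the transition state would be early holds: this is an early transition state.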